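The groups that matter can be read straight off the drawing, `C[B:8](C)[C@H:5]1[CH:6]=[CH:4][CH:9]=[C:2]1c1ccccc1F>>C[B:8](C)[C@@:2]1(c2ccccc2F)[CH:5]=[CH:6][CH:4]=[CH:9]1`: a dimethylboryl group on one ring carbon, and a fluorophenyl group on the ring carbon right beside it. As drawn, from left to right, this step is a [1,5]-sigmatropic shift of a boryl group around a cyclopentadiene ring.

Both molecules are built on a five-membered all-carbon ring. In the reactant, C5 is the one saturated ring carbon. It carries a hydrogen and the boron atom B8, and its ring neighbours are C2 and C6. B8 has three bonds on both sides of the arrow: two to methyl groups and one to a ring carbon.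

C2 is an alkene carbon with no hydrogen. It carries the aromatic ring, whose fluorine sits ortho to the bond to C2. The double bonds of the reactant are C2-C9 and C4-C6, and C9, C4 and C6 each carry one hydrogen. C9-C4 is the single bond between the two alkenes.

As drawn, the boron changes carbons. B8-C5 breaks and B8-C2 forms, so the boron ends up on the ring neighbour of its old carbon. One bond to boron is lost and one is made, and the four ring bonds from C5 around to C2 through C6, C4 and C9 change as well. C2-C9 drops to a single bond, as does C4-C6. C5-C6 rises to a double bond, as does C9-C4.

In the product, C2 is the saturated ring carbon, bearing the boron and the fluorophenyl group side by side. C5 is now an alkene carbon that keeps its hydrogen.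

Both barriers are electronic energies in the gas phase, counted from the reactant at its lowest located minimum, on geometries from B3LYP-D3(BJ)/def2-SVP. This step's barrier reads 10.1 kcal/mol at B3LYP-D3(BJ)/def2-SVP and 7.5 kcal/mol at ωB97M-V/def2-TZVP, a move by -2.6 kcal/mol. Among the 44 steps of its class computed alike the median move is -1.2 kcal/mol; between -2.3 kcal/mol and -0.5 kcal/mol lie eight of ten: this step lies under the lower end of that span. In eight of ten or more of these steps the class's median, added to the barrier at B3LYP-D3(BJ)/def2-SVP, gave the barrier at ωB97M-V/def2-TZVP to within 1.1 kcal/mol: on a next step of the class computed alike allow for that much. This step's own sum, 8.9 kcal/mol, misses its barrier at ωB97M-V/def2-TZVP by 1.4 kcal/mol: more than the allowance; with nothing added the two barriers lie 2.6 kcal/mol apart; this step is one of the 44 steps counted.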